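Look first at what sits on the reacting atoms in `O=C1CC[N+:9](=[CH2:7])[N-:5]1.C/[CH:8]=[CH:6]\CC#N>>C[C@@H:8]1[CH2:7][N:9]2CCC(=O)[N:5]2[C@@H:6]1CC#N`. C7 is a bare methylene end, double-bonded to N9, which carries the positive charge. N5 carries the negative charge and stands next to the ring carbonyl. On the alkene, C8 bears a methyl group and C6 a cyanomethyl group, and the two groups are cis. C7-C8 and N5-C6 form, C7-N9 drops to a single bond, and C8-C6 drops to a single bond. The step drawn here, read from left to right, is a 1,3-dipolar cycloaddition of an azomethine imine to an alkene.

The forecaster reasoned that the methyl and cyanomethyl groups were both simple alkyl substituents. It expected only a mild inductive pull from the cyano group, insulated by one methylene. The forecaster judged the frontier orbital gap to be moderate. The forecaster thought the two cis substituents would hamper the approach at the bond-forming carbons. It expected a barrier somewhat above that of a terminal or activated alkene. The forecaster argued that two new sigma bonds in place of one carbon-carbon pi bond and the delocalised dipole should make the step strongly downhill. It reasoned that some of that gain would be lost with the dipole's conjugation to the carbonyl. The forecaster expected a further loss in a product with two fused five-membered rings.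

Now the numbers: what follows is electronic energy at ωB97M-V/def2-TZVP on geometries from B3LYP-D3(BJ)/def2-SVP in the gas phase, with each barrier counted from the separated molecules, wherever nothing else is named. The calculation has a 7.2 kcal/mol barrier at ωB97M-V/def2-TZVP//B3LYP-D3(BJ)/def2-SVP in the gas phase, in electronic energy, above the separated molecules. On the height of this step, the blind forecast of 22.0 kcal/mol for the barrier in electronic energy above the separated molecules at ωB97M-V/def2-TZVP//B3LYP-D3(BJ)/def2-SVP in the gas phase was 14.8 kcal/mol too high.

Zero-point energy is the energy of vibration that a molecule keeps even in its lowest state. With that term included, the saddle point stands at an 8.9 kcal/mol barrier at ωB97M-V/def2-TZVP//B3LYP-D3(BJ)/def2-SVP in the gas phase, in electronic energy with zero-point energy, above the separated molecules. Enthalpy comes next, with an 8.1 kcal/mol barrier at ωB97M-V/def2-TZVP//B3LYP-D3(BJ)/def2-SVP in the gas phase, in enthalpy, above the separated molecules. The free-energy count gives a 23.0 kcal/mol barrier at ωB97M-V/def2-TZVP//B3LYP-D3(BJ)/def2-SVP in the gas phase, in free energy (harmonic, 1 atm), above the separated molecules. Treating the low modes after Grimme leaves a 23.0 kcal/mol barrier at ωB97M-V/def2-TZVP//B3LYP-D3(BJ)/def2-SVP in the gas phase, in free energy (low modes after Grimme, 1 atm), above the separated molecules. Changing the standard state gives a 21.1 kcal/mol barrier at ωB97M-V/def2-TZVP//B3LYP-D3(BJ)/def2-SVP in the gas phase, in free energy (harmonic, 1 M), above the separated molecules. With the low modes after Grimme, that standard state has a 21.1 kcal/mol barrier at ωB97M-V/def2-TZVP//B3LYP-D3(BJ)/def2-SVP in the gas phase, in free energy (low modes after Grimme, 1 M), above the separated molecules.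

Every barrier up to here starts from the separated molecules. The other place to start is the complex that the two partners form. Counted from there, the computed climb is a 15.2 kcal/mol barrier at ωB97M-V/def2-TZVP//B3LYP-D3(BJ)/def2-SVP in the gas phase, in electronic energy, above the complex of the two partners. The free-energy count from that complex comes to a 19.7 kcal/mol barrier at ωB97M-V/def2-TZVP//B3LYP-D3(BJ)/def2-SVP in the gas phase, in free energy (harmonic, 1 M), above the complex of the two partners. Counted from the complex of the two partners the barrier in electronic energy at B3LYP-D3(BJ)/def2-SVP in the gas phase is 9.7 kcal/mol higher than counted from the separated molecules. Keep basis-set superposition in mind: with a double-zeta basis, partners that sit close use each other's basis functions, so the complex and the saddle point both come out a few kcal/mol too low relative to the separated molecules.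

Then comes the end of the step. The path shows a -37.7 kcal/mol reaction energy at ωB97M-V/def2-TZVP//B3LYP-D3(BJ)/def2-SVP in the gas phase, in electronic energy, between the minima at the two ends of the path. The path also shows a -33.5 kcal/mol reaction energy at B3LYP-D3(BJ)/def2-SVP in the gas phase, in electronic energy, between the minima at the two ends of the path. The two sides show a -47.5 kcal/mol reaction energy at ωB97M-V/def2-TZVP//B3LYP-D3(BJ)/def2-SVP in the gas phase, in electronic energy, between the separate, relaxed molecules of the two sides. The blind forecast of -36.0 kcal/mol for the reaction energy in electronic energy between the separate, relaxed molecules of the two sides at ωB97M-V/def2-TZVP//B3LYP-D3(BJ)/def2-SVP in the gas phase was 11.5 kcal/mol too high.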